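The question is which bonds change as this open-chain diene splits into two molecules, how far its barrier is corrected, and what margin a further step of its kind needs. In `C=[C:9](N)/[C:3](N)=[C:6](/C)[O:8]C>>C=[C:9](N)[O:8]C.C[C:6]#[C:3]N`, C9 bears an amino group and a methylene end, C3 bears an amino group, and C6 bears a methyl group and the methoxy oxygen O8. This step is classed by the bonds that change in it: a carbon-oxygen bond forms, a carbon-carbon bond breaks, a carbon-oxygen bond breaks and a carbon-carbon double bond becomes a triple bond; the other members are steps that start from one molecule, taken from a public data set and computed anew, that share this pattern. The class takes in which changing bonds share an atom and leaves out all else in a structure; in size the members go up to 10 non-hydrogen atoms. The reactant `C=[C:9](N)/[C:3](N)=[C:6](/C)[O:8]C` has two carbon-carbon double bonds, one from the methylene end to C9 and one between C3 and C6, and C3-C9 is the single bond that links them. As drawn, C9 and O8 stand on the same side of the double bond between C3 and C6. The reacting atoms make up the chain C9, C3, C6, O8, and its two ends are unbonded in the reactant. C9-O8 forms between those ends. C3-C9 breaks, C6-O8 breaks, and C6-C3 becomes a triple bond. At the saddle point the reacting atoms form a ring of four atoms. In `C=[C:9](N)[O:8]C`, C9 now bears the methoxy group in place of C3. The alkyne `C[C:6]#[C:3]N` has the new triple bond, with the amino group on C3 and the methyl group on C6. B3LYP-D3(BJ)/def2-SVP, gas phase, for energies, geometries and harmonic frequencies alike; in this class one molecule passes through the saddle point, and both barriers count from the minimum at the reactant end of the path. A barrier with zero-point energy is the electronic barrier plus the change in the energy that vibrations retain at absolute zero. This step's barrier goes from 91.5 kcal/mol in electronic energy to 87.9 kcal/mol with zero-point energy: by -3.6 kcal/mol. Four in five of 78 counted steps of the class show a correction from -4.2 kcal/mol to -2.4 kcal/mol, median -3.4 kcal/mol; this step's correction lies inside that range. For a further step of the class: its electronic barrier less 3.4 kcal/mol, margin 1.0 kcal/mol: enough in at least four of five counted steps. Here: 91.5 kcal/mol less 3.4 kcal/mol leaves 88.1 kcal/mol, against 87.9 kcal/mol computed: 0.2 kcal/mol apart, inside the margin.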